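`COC(=O)O[C:5]1=[C:1](C)[CH2:3]S[CH2:9]1>>COC(=O)O[c:5]1[c:1](C)[cH:3]s[cH:9]1.[H][H]`

`COc1ccc([C:5]2=[C:1](C)[CH2:3]S[CH2:9]2)cc1>>COc1ccc(-[c:5]2[c:1](C)[cH:3]s[cH:9]2)cc1.[H][H]`

One class holds both reactions shown: taken from left to right as drawn, either one is a loss of dihydrogen from a five-membered ring (a 1,4-elimination across the ring).

A single change separates the two structures: the group on C5. In the methoxycarbonyloxy member that group is methoxycarbonyloxy, bound to C5 through an oxygen; in the 4-methoxyphenyl member it is 4-methoxyphenyl, bound to C5 through a carbon of its six-membered ring. On the left-hand side of each reaction stands one molecule, a five-membered ring of four carbons and one sulfur. C3 and C9 flank the sulfur, and each carries two hydrogens, with H3 on C3 and H9 on C9. C1 bears a methyl group and is double-bonded to C5. On the right-hand side stand two molecules: a thiophene ring, whose C3 and C9 each carry one hydrogen, and dihydrogen. The bonds H3-C3 and C9-H9 are gone, and H3-H9 is the new bond. Inside the ring, C1-C5 drops to a single bond as drawn, while C3-C1 and C5-C9 each rise to a double bond. The changed group stands on C5 on both sides. C5 is itself an atom whose ring bonds change, and it is next to C9, which loses H9. C1 lies between C5 and C3, which loses H3.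

The structures of reactants and products were optimised once, at B3LYP-D3(BJ)/def2-SVP, and both levels use them; only the level changes; the reaction energies stay electronic and in the gas phase; which member has the lower, that is the more negative, reaction energy is said only for differences above 1.0 kcal/mol; either member's reaction energy is a difference between the separate, relaxed molecules of the two sides: right-hand side less left-hand side.

At B3LYP-D3(BJ)/def2-SVP, 17.3 kcal/mol is computed as the reaction energy of the methoxycarbonyloxy member, 16.4 kcal/mol as that of the 4-methoxyphenyl member; neither is named as the lower, since 0.9 kcal/mol is too close to call.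

At ωB97M-V/def2-TZVP the reaction energy of the methoxycarbonyloxy member is 18.3 kcal/mol and that of the 4-methoxyphenyl member 16.7 kcal/mol; the difference comes to 1.6 kcal/mol, and the lower value belongs to the 4-methoxyphenyl member.

On paper, the 4-methoxyphenyl member's reaction forwards and the methoxycarbonyloxy member's backwards add up to an exchange, whose energy is the 4-methoxyphenyl member's reaction energy less the methoxycarbonyloxy member's.

The methoxycarbonyloxy member's reaction energy shifts by +1.0 kcal/mol between B3LYP-D3(BJ)/def2-SVP and ωB97M-V/def2-TZVP; the 4-methoxyphenyl member's shifts by +0.3 kcal/mol; the difference reads -0.9 kcal/mol at B3LYP-D3(BJ)/def2-SVP and -1.6 kcal/mol at ωB97M-V/def2-TZVP and so changes by 0.7 kcal/mol.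

For 247 counted pairs from 215 reactions of the class, a reaction energy shifts by 1.4 kcal/mol in the median, a difference by 0.1 kcal/mol (sizes only); eight in ten differences change by 0.3 kcal/mol at most; a lower member is named at B3LYP-D3(BJ)/def2-SVP in 97 pairs; at ωB97M-V/def2-TZVP that member stays lower in 91, gives way in none, and the call is too close in 6; this pair was itself counted for the class.

On a further pair from this class, the difference at B3LYP-D3(BJ)/def2-SVP serves as the estimate at ωB97M-V/def2-TZVP, to within 0.3 kcal/mol eight times out of ten; the lower member stays the lower in 91 of 97 pairs that can be ranked; one reaction energy alone shifts by 1.4 kcal/mol in the median, at least double the 0.1 kcal/mol of a difference; the accuracy of either level is not what these counts test.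

Held against that rule, this pair's difference changes by 0.7 kcal/mol, outside the rule's 0.3 kcal/mol; no ranking can be given at B3LYP-D3(BJ)/def2-SVP; at ωB97M-V/def2-TZVP the 4-methoxyphenyl member is the lower.

How often such an estimate holds was counted on some computed cases of the class; for further cases it may hold less often.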